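Look at the two reactions as drawn, and keep your eye on one atom. The pentafluorophenyl case is `[CH2:8]=[N+:2]=[N-:9].Fc1c(F)c(F)c([C:5]#[CH:6])c(F)c1F>>Fc1c(F)c(F)c([C:5]2=[CH:6][N:9]=[N:2][CH2:8]2)c(F)c1F`, and the oxazol-2-yl case is `[CH2:8]=[N+:2]=[N-:9].c1coc([C:5]#[CH:6])n1>>c1coc([C:5]2=[CH:6][N:9]=[N:2][CH2:8]2)n1`. What differs? Only the group on C5. Everything else is shared: a terminal alkyne with C5 triple-bonded to C6, and a dipole whose methylene end C8 and terminal nitrogen N9 must reach those two carbons. Two bonds form, C8-C5 and N9-C6. The group sits directly on C5, an atom that gains a bond. In one member that group is a six-membered ring carrying five fluorines. In the other it is a five-membered ring, attached through a carbon that stands between a nitrogen and an oxygen.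

What would you guess from these structures alone? The forecaster reasoned that the barrier should depend on how well the group on C5 lowers the acceptor orbital of the alkyne. It reasoned that the carbon-nitrogen double bond of the oxazol-2-yl group would act as a genuine acceptor in direct conjugation with the triple bond. The forecaster thought the pentafluorophenyl ring would withdraw mainly through its bonds and accept less by conjugation. The forecaster expected the oxazol-2-yl member to have the lower barrier and guessed at the size of the gap.

The setting, unless another is named: electronic energy, ωB97M-V/def2-TZVP//B3LYP-D3(BJ)/def2-SVP, the gas phase, with a barrier measured from the separated molecules. The blind forecast that the oxazol-2-yl member would have the lower barrier holds: the barrier in electronic energy above the separated molecules at ωB97M-V/def2-TZVP//B3LYP-D3(BJ)/def2-SVP in the gas phase for the pentafluorophenyl member, 15.6 kcal/mol, is higher than that for the oxazol-2-yl member, 11.1 kcal/mol. For the size of the gap, the blind forecast of 1.5 kcal/mol for the gap by which the oxazol-2-yl member would lie below the other, both barriers taken in electronic energy above the separated molecules at ωB97M-V/def2-TZVP//B3LYP-D3(BJ)/def2-SVP in the gas phase, came out 3.0 kcal/mol too small. Read as one change of group on C5, the barrier in electronic energy above the separated molecules at ωB97M-V/def2-TZVP//B3LYP-D3(BJ)/def2-SVP in the gas phase of the pentafluorophenyl member lies 4.5 kcal/mol above that of the oxazol-2-yl member. For a second reading of the same change, the barrier in electronic energy above the separated molecules at B3LYP-D3(BJ)/def2-SVP in the gas phase for the oxazol-2-yl member, 8.0 kcal/mol, is lower than that for the pentafluorophenyl member, 12.4 kcal/mol.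

Now go to the transition state, where the reacting atoms form a ring of five atoms. The group stands on C5. The bond to ask about next is C8-C5. The pentafluorophenyl member has C8-C5 at 2.26 Å at the transition state of the pentafluorophenyl member, and the oxazol-2-yl member has C8-C5 at 2.23 Å at the transition state of the oxazol-2-yl member.

How far have the new bonds come? You need the scale for that: the bond orders are of Wiberg's kind, in the IAO basis, at B3LYP-D3(BJ)/def2-SVP. The two members are about the same in the share of its change in bond order that C8-C5 has made and the share of its change in bond order that N9-C6 has made, all at the transition state. The transition state is early in both members. And where does the step end? The reaction energy in electronic energy between the separate, relaxed molecules of the two sides at ωB97M-V/def2-TZVP//B3LYP-D3(BJ)/def2-SVP in the gas phase for the pentafluorophenyl member, -57.8 kcal/mol, is higher than that for the oxazol-2-yl member, -61.7 kcal/mol.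

Now return to the geometry, at the end of the alkyne that carries no group. N9-C6 at the transition state of the oxazol-2-yl member, 2.39 Å, is longer than that bond at the transition state of the pentafluorophenyl member, 2.28 Å. Does the N9-C6 distance at the transition state go along with the barrier in this pair?

In this pair the lower barrier in electronic energy above the separated molecules at ωB97M-V/def2-TZVP//B3LYP-D3(BJ)/def2-SVP in the gas phase goes with the longer N9-C6 distance at the transition state.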